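`C/[N:1]=[N+:4](\C)[N-:3]C.C1[CH:5]=[CH:7]1>>C[N:1]1[N:4](C)[N:3](C)[C@H:7]2C[C@@H:5]12`

`CC(=O)[N-:3]/[N+:4](C)=[N:1]/C.C1[CH:5]=[CH:7]1>>CC(=O)[N:3]1[N:4](C)[N:1](C)[C@@H:5]2C[C@H:7]12`

The two reactions shown share their class: either one, taken from left to right as drawn, is a 1,3-dipolar cycloaddition of an azimine to an alkene.

The methyl member and the acetyl member share one alkene on the left-hand side: cyclopropene, with its double bond between C5 and C7 and a methylene group bonded to both of these carbons. The other molecule on that side is in each case an azimine, a chain of three nitrogen atoms, N1, N4 and N3. N1 carries a methyl group and is double-bonded to N4; N4 carries a methyl group and a formal positive charge; N3 carries a formal negative charge. On the right-hand side of each reaction stands a single neutral bicyclic molecule: a five-membered ring of N1, N4, N3, C7 and C5 that shares the C5-C7 bond with a three-membered ring. Two bonds form, N1-C5 and N3-C7. N1-N4 and C5-C7 each drop to a single bond, and the formal charges on N4 and N3 are gone. The one group that is changed is the substituent on N3: the methyl member has a methyl group there, the acetyl member an acetyl group, bonded through its carbonyl carbon. On both sides of each reaction this group sits directly on N3, an atom that gains a new bond to C7.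

One definition serves both members: right-hand side less left-hand side, taken between the separate, relaxed molecules of the two sides; only the level changes; the reaction energies stay electronic and in the gas phase; the same structures, those optimised at B3LYP-D3(BJ)/def2-SVP, are used at both levels; a difference of 1.0 kcal/mol or less is too close to call; above that, the lower reaction energy is the more negative or less positive one. The reaction energies at B3LYP-D3(BJ)/def2-SVP are -56.5 kcal/mol (the methyl member) and -69.7 kcal/mol (the acetyl member), so that the acetyl member lies 13.2 kcal/mol lower. The methyl member's reaction energy at B3LYP-D3(BJ)/def2-TZVP amounts to -48.4 kcal/mol, the acetyl member's to -60.7 kcal/mol: a difference of 12.3 kcal/mol, and the acetyl member lies lower. The acetyl member's reaction energy less the methyl member's equals the energy of an exchange on paper, in which the acetyl member's reaction runs forwards and the methyl member's backwards. On going from B3LYP-D3(BJ)/def2-SVP to B3LYP-D3(BJ)/def2-TZVP the reaction energy of the methyl member shifts by +8.1 kcal/mol, the one of the acetyl member by +9.0 kcal/mol; the difference reads -13.2 kcal/mol at B3LYP-D3(BJ)/def2-SVP and -12.3 kcal/mol at B3LYP-D3(BJ)/def2-TZVP and so changes by 0.9 kcal/mol. In this class, where 289 pairs of 214 reactions are counted, a pair's difference changes by a median of 0.6 kcal/mol, against 10.1 kcal/mol for a reaction energy alone, both as sizes; in eight pairs out of ten the change is 1.4 kcal/mol or less; ranking is possible at B3LYP-D3(BJ)/def2-SVP for 224 pairs: at B3LYP-D3(BJ)/def2-TZVP the ranking comes out the same in 201, opposite in 1, too close to call in 22; this pair is part of that count. If a further pair from the class is to be judged, take the difference at B3LYP-D3(BJ)/def2-TZVP to be its value at B3LYP-D3(BJ)/def2-SVP: within 1.4 kcal/mol of that value eight times out of ten; the ranking is kept in 201 of 224 ranked pairs; one reaction energy alone shifts by 10.1 kcal/mol in the median, at least double the 0.6 kcal/mol of a difference; agreement between the two settings is counted; the accuracy of either level is a separate matter. This pair: a change of 0.9 kcal/mol in the difference, within the 1.4 kcal/mol that covers eight pairs in ten; and the acetyl member keeps the lower reaction energy from B3LYP-D3(BJ)/def2-SVP to B3LYP-D3(BJ)/def2-TZVP.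

How often such an estimate holds was counted on some computed cases of the class; for further cases it may hold less often.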